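Nothing about this step gets taken on trust, so start with what the drawing alone can vouch for. In `FC(F)[C:2]#[N+:6][CH2-:1]` the carbon C2 carries a difluoromethyl group and is bonded to N6, the atom with the formal positive charge; N6 is also bonded to C1, a methylene end with the formal negative charge. In `C[C:8](C)=[N:7]C(F)(F)F` the carbon C8 carries two methyl groups, and N7, double-bonded to C8, carries a trifluoromethyl group. The fluorines thus stand one carbon away from C2 and from N7, while C1 bears hydrogens alone. Written out, the step is `FC(F)[C:2]#[N+:6][CH2-:1].C[C:8](C)=[N:7]C(F)(F)F>>C[C:8]1(C)[C:2](C(F)F)=[N:6][CH2:1][N:7]1C(F)(F)F`

The step drawn here, read from left to right, is a 1,3-dipolar cycloaddition of a nitrile ylide to an imine.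

Read the product side and check the bookkeeping. Two bonds form, C2-C8 and C1-N7. C8-N7 drops to a single bond, and C2-N6 drops from a triple to a double bond. The product as drawn holds a five-membered ring. The two methyl groups stay on C8, the difluoromethyl group stays on C2 and the trifluoromethyl group stays on N7. C1 is now a ring methylene between N6 and N7.

Beyond the drawing, only the calculation can speak. What follows is electronic energy at B3LYP-D3(BJ)/def2-SVP in the gas phase, with each barrier counted from the complex of the two partners, wherever nothing else is named. Also, the charges are IAO charges and the bond orders are of Wiberg's kind, in the IAO basis.

Begin with the atoms themselves: how far is C2 from C8, and C1 from N7, partway along the path? 26% into the stretch of the path in which the bonds change, the electronic energy at B3LYP-D3(BJ)/def2-SVP in the gas phase stands at 7.4 kcal/mol above the complex of the two partners; C2-C8 is 2.35 Å long (bond order 0.18), C1-N7 is 2.72 Å long (0.08).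

Now the saddle point: where does it lie? The transition state comes at 41% of the stretch of the path in which the bonds change. And judged by the bonds themselves, where does it stand? Judged by how far the bond changes have come at the transition state, 26% on average (under 40% early, over 60% late), the transition state is early; the per cent of the stretch says where it lies on the way, which is another measure. How high is that saddle point? The step faces a barrier of 8.8 kcal/mol above the complex of the two partners, in electronic energy at B3LYP-D3(BJ)/def2-SVP in the gas phase. Beside it stands a barrier of 9.2 kcal/mol above the complex of the two partners, in electronic energy at ωB97M-V/def2-TZVP//B3LYP-D3(BJ)/def2-SVP in the gas phase. The path runs in one stage.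

Now hold C2-C8 and C1-N7 to account: how long are they toward the far end of the stretch? 98% into the stretch of the path in which the bonds change, the electronic energy at B3LYP-D3(BJ)/def2-SVP in the gas phase stands at 37.6 kcal/mol below the complex of the two partners; C2-C8 is 1.59 Å long (bond order 0.93), C1-N7 is 1.66 Å long (0.87). From the point at 98% of that stretch the energy has 17.8 kcal/mol yet to fall to the minimum at the product end of the path. The step carries a -55.4 kcal/mol reaction energy between the minima at the two ends of the path, in electronic energy at B3LYP-D3(BJ)/def2-SVP in the gas phase.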